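The bonds to be made and changed can be read from the labels of this reaction: `[CH2:9]=[CH:5][CH:1]=[CH2:3].c1cc(C[CH:2]=[O:8])ccn1>>c1cc(C[C@@H:2]2[CH2:9][CH:5]=[CH:1][CH2:3][O:8]2)ccn1`. C9-C2 forms between a methylene end of the diene and the carbonyl carbon. C3-O8 forms between the other methylene end and the carbonyl oxygen. C9-C5 and C1-C3 each drop to a single bond, C5-C1 rises to a double bond, and C2-O8 drops to a single bond. The new ring in the product has six atoms: C2, C9, C5, C1, C3 and O8.

The step drawn here, read from left to right, is a hetero-Diels-Alder reaction of a diene with a heterodienophile.

The transition state is exo, and the reacting atoms form a ring of six atoms there. How high is the climb to this saddle point? One saddle point can carry several numbers, all correct, so the question has to name a kind of energy and a zero.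

Start with the plain convention: unless something else is named, barriers are counted from the separated molecules and given in electronic energy, in the gas phase, at ωB97M-V/def2-TZVP//B3LYP-D3(BJ)/def2-SVP. The calculation finds a barrier of 24.4 kcal/mol in electronic energy above the separated molecules at ωB97M-V/def2-TZVP//B3LYP-D3(BJ)/def2-SVP in the gas phase.

What happens to that figure once the molecules vibrate? Zero-point energy is the vibrational energy that a molecule keeps even in its lowest vibrational state. This term brings the saddle point to a barrier of 27.0 kcal/mol in electronic energy with zero-point energy above the separated molecules at ωB97M-V/def2-TZVP//B3LYP-D3(BJ)/def2-SVP in the gas phase. Enthalpy comes next, with a barrier of 25.8 kcal/mol in enthalpy above the separated molecules at ωB97M-V/def2-TZVP//B3LYP-D3(BJ)/def2-SVP in the gas phase.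

And free energy? The harmonic treatment yields a barrier of 40.2 kcal/mol in free energy (harmonic, 1 atm) above the separated molecules at ωB97M-V/def2-TZVP//B3LYP-D3(BJ)/def2-SVP in the gas phase. The Grimme treatment of the low modes yields a barrier of 40.7 kcal/mol in free energy (low modes after Grimme, 1 atm) above the separated molecules at ωB97M-V/def2-TZVP//B3LYP-D3(BJ)/def2-SVP in the gas phase. A change of standard state comes as the final step of this series, and the count stands at a barrier of 38.8 kcal/mol in free energy (low modes after Grimme, 1 M) above the separated molecules at ωB97M-V/def2-TZVP//B3LYP-D3(BJ)/def2-SVP in the gas phase.

Must the count begin at the separated molecules? The two partners also form a complex, and that minimum is a starting point of its own. From there the saddle point lies at a barrier of 25.8 kcal/mol in electronic energy above the complex of the two partners at ωB97M-V/def2-TZVP//B3LYP-D3(BJ)/def2-SVP in the gas phase. In free energy, this zero gives a barrier of 30.1 kcal/mol in free energy (low modes after Grimme, 1 M) above the complex of the two partners at ωB97M-V/def2-TZVP//B3LYP-D3(BJ)/def2-SVP in the gas phase.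

How far apart do the two zeros lie?

Counted from the complex of the two partners the barrier in electronic energy at B3LYP-D3(BJ)/def2-SVP in the gas phase is 3.0 kcal/mol higher than counted from the separated molecules. The depth of the complex is no sharp number here: in a double-zeta basis close partners borrow each other's basis functions, and that lowers both the complex and the transition state by a few kcal/mol against the separated molecules.

Where does the path lead? It ends at the ring of `C1=CC[C@@H](Cc2ccncc2)OC1`.

The step shows a reaction energy of -25.7 kcal/mol in electronic energy between the minima at the two ends of the path at B3LYP-D3(BJ)/def2-SVP in the gas phase.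

The step has a reaction energy of -27.5 kcal/mol in electronic energy between the minima at the two ends of the path at ωB97M-V/def2-TZVP//B3LYP-D3(BJ)/def2-SVP in the gas phase.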